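The forecaster could see the structures, the bonds that change, the level and the medium. It could see no number from the calculation. Here is the step as drawn: `COC(=O)[C:2]1=[C:6](c2cccc(Cl)c2)[O:7][C:9](=[O:1])[C:4]1=[O:10]>>COC(=O)[C:2]([C:6](c1cccc(Cl)c1)=[O:7])=[C:4]=[O:10].[C-:9]#[O+:1]`

The step drawn here, read from left to right, is a loss of carbon monoxide from a furan-2,3-dione to an alpha-oxoketene.

I read the reactant. It is a five-membered ring with one oxygen in it. Going round, I meet C2, C6, O7, C9 and C4, and then C2 again. C2 and C6 share the ring double bond. C2 bears the ester group. C6 bears an aryl group with one chlorine on it. C9 carries O1 as a carbonyl oxygen, and C4 carries O10 the same way. Two bonds must break: O7-C9 and C9-C4. C9 leaves with O1 as carbon monoxide. I commit to that and look at what remains. O7-C6 rises to a double bond. C2-C6 drops to a single bond. C4-C2 rises to a double bond. C9-O1 rises to a triple bond. C4 ends as the central ketene carbon, still joined to O10.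

Now the forecaster's reasoning. The forecaster reasoned that the ring should lose its carbon monoxide on moderate heating. It reasoned toward its barrier from that heating. The forecaster reasoned that O10 would prime C4 to become the ketene carbon. It expected C9-C4 to be the longer of the two breaking bonds at the transition state. It expected O7-C9 to keep some ester-like stabilization for a while and to stay the shorter. The forecaster pictured both bonds largely broken and the ketene still unfinished. It concluded that the transition state would be central.

I turn to the calculation. I begin at the reactant end of the path. The ring there has an O7-C9 distance of 1.39 Å at the reactant end of the path and a C9-C4 distance of 1.55 Å. Next I go to the saddle point. It has a single imaginary frequency of 254i cm-1.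

On the oxygen side of C9, the optimised structure has an O7-C9 distance of 2.07 Å at the transition state. The forecast of 1.72 Å for O7-C9 was 0.35 Å too short.

On the carbon side of C9, I find a C9-C4 distance of 2.08 Å. The forecast of 2.10 Å for C9-C4 was 0.02 Å too long, which counts as a hit.

Distances leave me short of what I want, so I go on to the electrons. By bond order is meant the Wiberg bond order in the IAO basis, by charge the IAO charge, at B3LYP-D3(BJ)/def2-SVP.

How far have the bonds come? The saddle point has a bond order of 0.24 for O7-C9 at the transition state and a bond order of 0.36 for C9-C4. The departing carbon monoxide carries a bond order of 2.40 for C9-O1. In the fragment that remains I count a bond order of 1.61 for O7-C6, a bond order of 1.37 for C4-C2 and a bond order of 1.13 for C2-C6. The ketene oxygen has a bond order of 1.99 for C4-O10.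

I put each breaking bond on its own scale. O7-C9 stands at 76% of its change in bond order. C9-C4 stands at 59% of its change in bond order. On average the two breaking bonds stand at 68% of their change in bond order. That brings me to the position of the transition state. The blind forecast that the transition state would be central does not hold: the transition state is late. Along the path the bonds change in one stage.

Now the motion across the saddle point. O7-C9 makes up 36% of the stretching of the two breaking bonds in the imaginary mode, and C9-C4 makes up 64% of the stretching of the two breaking bonds in the imaginary mode.

Charges come next, one atom at a time. For the carbon that leaves, I set C9 with a charge of 0.47 e at the reactant end of the path beside C9 with a charge of 0.27 e at the transition state. The future ketene carbon gives C4 with a charge of 0.30 e at the reactant end of the path and C4 with a charge of 0.44 e at the transition state. For the ring oxygen I have O7 with a charge of -0.31 e at the reactant end of the path and O7 with a charge of -0.39 e at the transition state.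

One question remains: how high is the climb? The level is ωB97M-V/def2-TZVP//B3LYP-D3(BJ)/def2-SVP in the gas phase and the energies are given in electronic energy, unless something else is named; a barrier is counted from the minimum at the reactant end of the path. The two ends of the path stand apart by a reaction energy of 9.0 kcal/mol in electronic energy between the minima at the two ends of the path at ωB97M-V/def2-TZVP//B3LYP-D3(BJ)/def2-SVP in the gas phase. For the saddle point I compare several methods. Keeping the structures of the saddle point and of the minima on both sides as B3LYP-D3(BJ)/def2-SVP gave them, the barrier in electronic energy above the minimum at the reactant end of the path in the gas phase is 30.5 kcal/mol at B3LYP-D3(BJ)/def2-SVP, 28.6 kcal/mol at B3LYP-D3(BJ)/6-31G(d), 27.2 kcal/mol at M06-2X/6-311+G(d,p), 33.1 kcal/mol at PBE0-D3(BJ)/def2-TZVP and 27.4 kcal/mol at ωB97M-V/def2-TZVP. The blind forecast of 31.0 kcal/mol for the barrier in electronic energy above the minimum at the reactant end of the path at ωB97M-V/def2-TZVP//B3LYP-D3(BJ)/def2-SVP in the gas phase was 3.6 kcal/mol too high.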